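`COC[N:3]=[N+:1]=[N-:4].CN(C)[C:2]#[C:6]C`

I begin with the ring: five atoms, N3, N1, N4, C6 and C2, and this reaction holds them: `COC[N:3]=[N+:1]=[N-:4].CN(C)[C:2]#[C:6]C>>COC[n:3]1[n:1][n:4][c:6](C)[c:2]1N(C)C`. As drawn, from left to right, this step is a 1,3-dipolar cycloaddition of an azide to an alkyne.

Let me read the partners. N3, N1 and N4 are the azide chain. N3 carries the methoxymethyl group, N1 bears the formal positive charge and N4 the formal negative one. C2 and C6 are the alkyne carbons. C2 carries the dimethylamino group and C6 carries the methyl group. Two new bonds close the ring: N3-C2 forms, and N4-C6 forms.

Now the open questions. What number do I call the barrier of this one saddle point? Does that number move with the kind of energy? Does it move with the method, or with a solvent model around the molecules?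

I fix my reference. Energies are given in electronic energy at ωB97M-V/def2-TZVP//B3LYP-D3(BJ)/def2-SVP in the gas phase and a barrier is counted from the complex of the two partners, unless something else is named. On that footing the step has a barrier that comes to 19.2 kcal/mol in electronic energy above the complex of the two partners at ωB97M-V/def2-TZVP//B3LYP-D3(BJ)/def2-SVP in the gas phase.

Now I walk through the kinds of energy. Zero-point energy is the vibrational energy that a molecule keeps even at absolute zero. With that term in, I write down a barrier that comes to 19.2 kcal/mol in electronic energy with zero-point energy above the complex of the two partners at ωB97M-V/def2-TZVP//B3LYP-D3(BJ)/def2-SVP in the gas phase. Enthalpy comes next, and the step shows a barrier that comes to 18.1 kcal/mol in enthalpy above the complex of the two partners at ωB97M-V/def2-TZVP//B3LYP-D3(BJ)/def2-SVP in the gas phase. For free energy I note a barrier that comes to 21.9 kcal/mol in free energy (harmonic, 1 atm) above the complex of the two partners at ωB97M-V/def2-TZVP//B3LYP-D3(BJ)/def2-SVP in the gas phase. Then the low modes get their own treatment, and I note a barrier that comes to 20.7 kcal/mol in free energy (low modes after Grimme, 1 atm) above the complex of the two partners at ωB97M-V/def2-TZVP//B3LYP-D3(BJ)/def2-SVP in the gas phase. The standard state is my next change. The harmonic treatment now stands at a barrier that comes to 21.9 kcal/mol in free energy (harmonic, 1 M) above the complex of the two partners at ωB97M-V/def2-TZVP//B3LYP-D3(BJ)/def2-SVP in the gas phase. The low-mode treatment stands at a barrier that comes to 20.7 kcal/mol in free energy (low modes after Grimme, 1 M) above the complex of the two partners at ωB97M-V/def2-TZVP//B3LYP-D3(BJ)/def2-SVP in the gas phase.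

Now I keep the geometries and change the method. One set of structures, the saddle point and the minima on both sides as optimised at B3LYP-D3(BJ)/def2-SVP, gives a barrier in electronic energy above the complex of the two partners in the gas phase of 14.5 kcal/mol at B3LYP-D3(BJ)/def2-SVP, 21.0 kcal/mol at M06-2X/def2-TZVP, 18.4 kcal/mol at ωB97X-D/6-311+G(d,p) and 19.2 kcal/mol at ωB97M-V/def2-TZVP. What does each method do against the one that made the geometries? For the first, set against B3LYP-D3(BJ)/def2-SVP, M06-2X/def2-TZVP//B3LYP-D3(BJ)/def2-SVP raises the barrier, counted from the complex of the two partners, by 6.5 kcal/mol; both barriers are in electronic energy in the gas phase. For the second, set against B3LYP-D3(BJ)/def2-SVP, ωB97X-D/6-311+G(d,p)//B3LYP-D3(BJ)/def2-SVP raises the barrier, counted from the complex of the two partners, by 3.9 kcal/mol; both barriers are in electronic energy in the gas phase.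

Last question: what does a continuum solvent do to the barrier? Going from the gas phase to a conductor-like polarizable continuum model of acetonitrile at B3LYP-D3(BJ)/def2-SVP, in electronic energy, moves the barrier, counted from the complex of the two partners, by 0.3 kcal/mol: the two values count as about the same. Going from the gas phase to the SMD (solvation model based on density) continuum model of acetonitrile at B3LYP-D3(BJ)/def2-SVP, in electronic energy, moves the barrier, counted from the complex of the two partners, by 0.1 kcal/mol: the two values count as about the same. The second solvent gets the same two models. Going from the gas phase to a conductor-like polarizable continuum model of toluene at B3LYP-D3(BJ)/def2-SVP, in electronic energy, moves the barrier, counted from the complex of the two partners, by 0.2 kcal/mol: the two values count as about the same. Going from the gas phase to the SMD (solvation model based on density) continuum model of toluene at B3LYP-D3(BJ)/def2-SVP, in electronic energy, moves the barrier, counted from the complex of the two partners, by 0.4 kcal/mol: the two values count as about the same.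

Where does the step lead? The ring stands closed in `COCn1nnc(C)c1N(C)C`. The step has a reaction energy of -66.1 kcal/mol in electronic energy between the minima at the two ends of the path at B3LYP-D3(BJ)/def2-SVP in the gas phase. The same step shows a reaction energy of -69.9 kcal/mol in electronic energy between the minima at the two ends of the path at ωB97M-V/def2-TZVP//B3LYP-D3(BJ)/def2-SVP in the gas phase.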